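`Cl[C:3]#[N+:5][O-:9].CC[C:8](C)=[S:7]`

I start with the ring. At the transition state five reacting atoms stand in it: C3, N5 and O9 of one molecule, C8 and S7 of the other. I write the chloro case out as drawn: `Cl[C:3]#[N+:5][O-:9].CC[C:8](C)=[S:7]>>CC[C@@:8]1(C)[O:9][N:5]=[C:3](Cl)[S:7]1`. Now I read it atom by atom. C3 carries the chlorine and is triply bonded to N5. N5 carries the formal plus charge and O9 the formal minus charge. C8 is doubly bonded to S7 and also bears a methyl group and an ethyl group.

Next, what has to happen. Two bonds form: C3-S7 and O9-C8. C3-N5 drops to a double bond. S7-C8 drops to a single bond. The product `CC[C@@:8]1(C)[O:9][N:5]=[C:3](Cl)[S:7]1` is a five-membered ring, and the chlorine is still on C3.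

Now the six members. The partner `CCC(C)=S` is the same in all of them. Only the group on C3 varies, and it is bonded directly to a reacting atom, the carbon that takes up the sulfur. I sort the members by the atom that the group bonds to C3 with. Halogen comes in the chloro member, `[O-][N+]#CCl`, and the bromo member, `[O-][N+]#CBr`. These two differ only in that one atom. Carbon comes in the methyl member, `CC#[N+][O-]`, the trifluoromethyl member, `[O-][N+]#CC(F)(F)F`, and the vinyl member, `C=CC#[N+][O-]`. The hydrogen member, `C#[N+][O-]`, stands alone. All six have the same ring of five reacting atoms at the transition state. I commit to these three groups and move on.

Two questions are open. How high is the barrier for each member? Which other quantity changes from member to member along with it? I take one quantity at a time.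

Energies come in here: the level is ωB97M-V/def2-TZVP//B3LYP-D3(BJ)/def2-SVP in the gas phase and the energies are given in electronic energy, unless something else is named; a barrier is counted from the separated molecules. Across the six additions, in rising order of the barrier in electronic energy above the separated molecules at ωB97M-V/def2-TZVP//B3LYP-D3(BJ)/def2-SVP in the gas phase: the chloro member, 2.1 kcal/mol; the methyl member, 3.2 kcal/mol, and the vinyl member, 3.2 kcal/mol, and the bromo member, 3.3 kcal/mol, about the same; the trifluoromethyl member, 4.6 kcal/mol; the hydrogen member, 5.7 kcal/mol.

Does the reaction energy go along with the barrier here? In rising order of the reaction energy in electronic energy between the separate, relaxed molecules of the two sides at ωB97M-V/def2-TZVP//B3LYP-D3(BJ)/def2-SVP in the gas phase: the chloro member, -58.0 kcal/mol; the bromo member, -55.3 kcal/mol; the trifluoromethyl member, -53.6 kcal/mol; the vinyl member, -49.6 kcal/mol; the methyl member, -48.5 kcal/mol, and the hydrogen member, -48.3 kcal/mol, about the same. Among the six members, in nine of the eleven pairs that differ in both, the lower barrier in electronic energy above the separated molecules at ωB97M-V/def2-TZVP//B3LYP-D3(BJ)/def2-SVP in the gas phase goes with the lower reaction energy between the separate, relaxed molecules of the two sides, in the other two with the higher; in one further pair the barrier differs though the reaction energy does not.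

I turn to the C3-S7 distance at the transition state. The two halogen members have C3-S7 at 2.53 Å at the transition state of the chloro member and C3-S7 at 2.51 Å at the transition state of the bromo member. For the groups bonded through carbon I read C3-S7 at 2.49 Å at the transition state of the methyl member, C3-S7 at 2.49 Å at the transition state of the vinyl member and C3-S7 at 2.42 Å at the transition state of the trifluoromethyl member. Hydrogen on C3 gives C3-S7 at 2.46 Å at the transition state of the hydrogen member.

Does the C3-S7 distance go along with the barrier here? Among the six members, in eight of the nine pairs that differ in both, the lower barrier in electronic energy above the separated molecules at ωB97M-V/def2-TZVP//B3LYP-D3(BJ)/def2-SVP in the gas phase goes with the longer C3-S7 distance at the transition state, in the other one with the shorter; in three further pairs the barrier differs though that distance does not.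

Now O9-C8, the other new bond. In rising order of the length of O9-C8 at the transition state: the methyl member, 2.29 Å, and the vinyl member, 2.32 Å, about the same; the hydrogen member, 2.36 Å; the bromo member, 2.45 Å; the chloro member, 2.49 Å; the trifluoromethyl member, 2.57 Å. Among the six members, in six of the twelve pairs that differ in both, the lower barrier in electronic energy above the separated molecules at ωB97M-V/def2-TZVP//B3LYP-D3(BJ)/def2-SVP in the gas phase goes with the shorter O9-C8 distance at the transition state, in the other six with the longer: the two do not go one way together.

I move from distances to bond orders. Bond orders are Wiberg bond orders in the IAO basis and charges are IAO charges, at B3LYP-D3(BJ)/def2-SVP. How far have the two forming bonds come in the methyl member? The two forming bonds have made 24% of their change in bond order on average at the transition state of the methyl member. Where on the path does the transition state stand across the six? The transition state is early in all six members.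

How evenly do the two new bonds change in the methyl member? C3-S7 and O9-C8 are about equally far along at the transition state of the methyl member, and the same structure has a synchronicity of 0.99 at the transition state of the methyl member. I check one member from the carbon group beside it, and the calculation has a synchronicity of 0.74 at the transition state of the trifluoromethyl member.

One quantity remains: the charge on C3. In rising order of the charge on C3 at the reactant end of the path: the hydrogen member, -0.18 e, and the bromo member, -0.16 e, about the same; the chloro member, -0.09 e, and the trifluoromethyl member, -0.07 e, about the same; the methyl member, 0.01 e, and the vinyl member, 0.01 e, about the same. Across the series the barrier in electronic energy above the separated molecules at ωB97M-V/def2-TZVP//B3LYP-D3(BJ)/def2-SVP in the gas phase shows no usable straight-line relation with the charge on C3 at the reactant end of the path.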